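Question: how high is the barrier of this step, and on what does that height depend in the calculation?

Answer: on the left of `CC(C)[C:2]#[N+:5][N-:4][C:1](c1ccccc1)=[O:8]>>CC(C)[c:2]1[n:5][n:4][c:1](-c2ccccc2)[o:8]1`, C2 carries an isopropyl group and is triply bonded to N5, which has a formal positive charge. N5 is bonded to N4, which has a formal negative charge, and N4 is bonded to C1. C1 carries a phenyl group and is double-bonded to O8. The two ends of this open chain are C2 and O8, and these are the atoms that join: C2-O8 forms. On the right, the five ring atoms are two carbons, two nitrogens and one oxygen, and the isopropyl and phenyl groups stay on their carbons. In the drawing, C1-O8 drops to a single bond, C2-N5 drops from a triple to a double bond and N4-C1 gains double-bond character.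

As drawn, from left to right, this step is a ring closure of an N-acyl nitrile imine to a 1,3,4-oxadiazole.

Three things are open. How high does the saddle point between these two structures lie? From which minimum does the count begin? How does the number move when the level and the medium change?

A barrier needs a stated zero, a stated level and a stated medium. Barriers are counted from the reactant at its lowest located minimum; unless something else is named they are given in electronic energy, in the gas phase, at ωB97M-V/def2-TZVP//B3LYP-D3(BJ)/def2-SVP. The calculation finds for this ring closure a 4.6 kcal/mol barrier in electronic energy above the reactant at its lowest located minimum at ωB97M-V/def2-TZVP//B3LYP-D3(BJ)/def2-SVP in the gas phase.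

The starting point comes next. The path has a minimum at its reactant end. That minimum is a starting point of its own, and the count from there yields a 4.6 kcal/mol barrier in electronic energy above the minimum at the reactant end of the path at ωB97M-V/def2-TZVP//B3LYP-D3(BJ)/def2-SVP in the gas phase.

Then comes the level. The geometries stay in place, and only the energy evaluated on them is replaced. On the geometries optimised at B3LYP-D3(BJ)/def2-SVP, the saddle point's and those of the minima on both sides, the barrier in electronic energy above the reactant at its lowest located minimum in the gas phase comes to 6.1 kcal/mol at B3LYP-D3(BJ)/def2-SVP, 7.1 kcal/mol at M06-2X/6-311+G(d,p), 6.3 kcal/mol at M06-2X/6-31G(d) and 4.6 kcal/mol at ωB97M-V/def2-TZVP. One of these levels also comes as a shift from the geometry's own level. Going from B3LYP-D3(BJ)/def2-SVP to M06-2X/6-31G(d)//B3LYP-D3(BJ)/def2-SVP, in electronic energy in the gas phase, moves the barrier, counted from the reactant at its lowest located minimum, by 0.2 kcal/mol, which counts as about the same.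

Last comes the medium, and here the level stays that of the geometry. Two continuum models are applied to each of two solvents. For the first solvent, going from the gas phase to a conductor-like polarizable continuum model of toluene at B3LYP-D3(BJ)/def2-SVP, in electronic energy, moves the barrier, counted from the reactant at its lowest located minimum, by 0.8 kcal/mol, which counts as about the same, and going from the gas phase to the SMD (solvation model based on density) continuum model of toluene at B3LYP-D3(BJ)/def2-SVP, in electronic energy, raises the barrier, counted from the reactant at its lowest located minimum, by 1.4 kcal/mol. For the second solvent, going from the gas phase to a conductor-like polarizable continuum model of acetonitrile at B3LYP-D3(BJ)/def2-SVP, in electronic energy, raises the barrier, counted from the reactant at its lowest located minimum, by 1.6 kcal/mol, and going from the gas phase to the SMD (solvation model based on density) continuum model of acetonitrile at B3LYP-D3(BJ)/def2-SVP, in electronic energy, raises the barrier, counted from the reactant at its lowest located minimum, by 1.7 kcal/mol.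

Where does the step lead? The ring `CC(C)c1nnc(-c2ccccc2)o1` stands at the end of the path. The step has a reaction energy in electronic energy between the minima at the two ends of the path at B3LYP-D3(BJ)/def2-SVP in the gas phase that comes to -32.3 kcal/mol. The path has a reaction energy in electronic energy between the minima at the two ends of the path at ωB97M-V/def2-TZVP//B3LYP-D3(BJ)/def2-SVP in the gas phase that comes to -39.9 kcal/mol.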